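`c1c(cccc1)O[C@:2]([NH2+:4][C@H](C(=O)O)COCCCN/C(=N/[H])C)([O-:7])OC(C)(C)C.c1[nH:11][c:9](ccc1)=[O:3]`

Look at C2 of the substrate, `C(C)(O[C@@:2]([O-:7])(Oc1ccccc1)[NH2+:4][C@@H](COCCCN/C(C)=N/[H])C(=O)O)(C)C`. It carries a phenoxy oxygen, a tert-butoxy oxygen, the negatively charged O7 and the positively charged N4. N4 bears H4, and its other carbon neighbour holds a carboxylic acid group. The pyridone, `c1ccc[nH:11][c:9]1=[O:3]`, has H11 on the ring nitrogen N11, and the neighbouring ring carbon C9 carries the carbonyl oxygen O3.

What changes between the two sides? The step as drawn is `c1c(cccc1)O[C@:2]([NH2+:4][C@H](C(=O)O)COCCCN/C(=N/[H])C)([O-:7])OC(C)(C)C.c1[nH:11][c:9](ccc1)=[O:3]>>c1ccccc1O[C@:2]([OH:7])(OC(C)(C)C)[NH:4][C@@H](COCCCN/C(C)=N/[H])C(O)=O.c1[c:9]([OH:3])[n:11]ccc1`. What happens here is a proton relay through 2-pyridone that turns a zwitterionic tetrahedral adduct into the neutral form. Two bonds form, O7-H11 and H4-O3, and two break, N4-H4 and N11-H11. H4 leaves N4 for O3, and H11 leaves N11 for O7. In the products N4 and O7 carry no formal charge, and O3 is a hydroxyl oxygen on C9.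

What could the structures alone say about the barrier? The forecaster reasoned that separated charges on atoms bonded to the same carbon would be strongly destabilizing in the reactant. It reasoned that removing them would supply a strong driving force. The forecaster thought any barrier would owe its existence mainly to strong ion-paired contacts holding the reactant and to the need to coordinate the two transfers.

What should the transition state look like? The forecaster pictured it as early given the strong driving force. N4-H4 should be only moderately stretched there. H11 should lie close to O7 since that charged oxygen would pull hardest. O7-H11 should resemble a shared proton short of full transfer.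

Now the geometry itself. The optimised saddle point has 1.19 Å for O7-H11 and 1.31 Å for H4-O3 and 1.19 Å for N4-H4 and 1.29 Å for N11-H11 in the transition state. The guess of 1.20 Å for O7-H11 proved 0.01 Å too long. On the breaking bond at N4, the forecast of 1.15 Å for N4-H4 ended up 0.04 Å too short. For comparison, the two bonds that break appear as N4-H4 measuring 1.05 Å at the start of the path and N11-H11 measuring 1.05 Å in the path's first minimum. The two bonds that form appear as O7-H11 measuring 0.99 Å at the product end and H4-O3 measuring 1.00 Å at the path's end.

The Wiberg bond orders stem from GFN2-xTB. Around H4 the saddle point has N4-H4 with a bond order of 0.55 in the transition state and H4-O3 with a bond order of 0.33. Around H11 it has N11-H11 with a bond order of 0.42 and O7-H11 with a bond order of 0.44. Among the bonds between heavy atoms, the same structure has C2-O7 with a bond order of 1.15 and O3-C9 with a bond order of 1.33.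

How large is the barrier, and where does the step finish? Values are gas-phase electronic energy, counted from the minimum at the start of the path, where nothing else is named; at the reactant end the molecules lie together as one complex. The neural network potential OrbMol v2 yielded geometries and energies. The calculation shows a 5.3 kcal/mol barrier. The blind forecast of 3.0 kcal/mol for the barrier lay 2.3 kcal/mol too low. For the step as a whole, the computed result is a reaction energy of -3.6 kcal/mol, from start to end of the path, with the products together as one complex. The path began from one initial conformer. The potential stands in for ωB97M-V in def2-TZVPD. To match DFT on like steps, the energy of the saddle point was lowered by three tenths of a kcal/mol.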